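`Fc1ccccc1[C:2]#[N+:8][S-:1].CC(C)(C)[C:7]#[CH:3]`

Look for C2-C7 and S1-C3, the two bonds to be made, on both sides of this reaction: `Fc1ccccc1[C:2]#[N+:8][S-:1].CC(C)(C)[C:7]#[CH:3]>>CC(C)(C)[c:7]1[c:2](-c2ccccc2F)[n:8][s:1][cH:3]1`. As drawn, from left to right, this step is a 1,3-dipolar cycloaddition of a nitrile sulfide to an alkyne.

What do you have on the left? One molecule is the nitrile sulfide. In it, C2 is triple-bonded to N8, N8 carries a formal plus charge, and S1, bonded to N8, carries a formal minus charge. C2 also bears a phenyl ring, with a fluorine on the ring carbon next to the point of attachment. The other molecule is a terminal alkyne: C7 and C3 share the triple bond, C3 carries one hydrogen, and C7 carries a tert-butyl group.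

And on the right? You find one neutral molecule, an isothiazole, built on a five-membered ring. Its ring runs S1, C3, C7, C2, N8 and back to S1.

Which bonds are new? C2-C7 joins the nitrile carbon to the alkyne carbon that bears the tert-butyl group, and S1-C3 joins the sulfur to the alkyne carbon that bears the hydrogen.

Which bonds are gone? As drawn, none breaks outright. What goes is the triple bond in C2-N8 and in C7-C3: each of these is a ring bond on the right. The two formal charges of the left are gone too.

What sits at the reacting atoms in the product? The fluorophenyl group stands on C2, the tert-butyl group on C7, and the hydrogen on C3.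

All energies are electronic energies in the gas phase; both levels are run on one set of geometries, from B3LYP-D3(BJ)/def2-SVP; each reaction energy is taken between the separate, relaxed molecules of the two sides. For this step the calculation gives a reaction energy of -75.0 kcal/mol at B3LYP-D3(BJ)/def2-SVP and of -71.9 kcal/mol at B3LYP-D3(BJ)/def2-TZVP: the reaction energy shifts by +3.1 kcal/mol. Within the class, over 396 counted steps, the shift has a median of +3.0 kcal/mol, eight of ten from +1.8 kcal/mol to +4.3 kcal/mol; among those counted, this step lies inside that span. For a further step in this class, its reaction energy at B3LYP-D3(BJ)/def2-SVP plus 3.0 kcal/mol stands for the one at B3LYP-D3(BJ)/def2-TZVP; the margin is 1.3 kcal/mol, that span's farthest reach from its median; it is the shift's spread that the margin measures: how near either level comes to the true value is another matter. On this step: -75.0 kcal/mol plus 3.0 kcal/mol gives -72.0 kcal/mol, against -71.9 kcal/mol at B3LYP-D3(BJ)/def2-TZVP, a gap of 0.1 kcal/mol, inside the margin. On the same geometries the more reliable ωB97M-V/def2-TZVP gives this step a reaction energy of -82.9 kcal/mol.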